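`C[C:4]([CH3:1])=[CH:8][C-:2](C)[N+:3]#[C:5]c1ccc(C#N)cc1>>C[C:4](=[CH2:1])/[CH:8]=[C:2](C)\[N:3]=[CH:5]\c1ccc(C#N)cc1`

`CC(C)[C:5]#[N+:3][C-:2](C)[CH:8]=[C:4](C)[CH3:1]>>CC(C)/[CH:5]=[N:3]/[C:2](C)=[CH:8]\[C:4](C)=[CH2:1]`

The pair shown is made of two reactions of a single class: each time, from left to right as drawn, a [1,6] shift of hydrogen from a methyl group, cis to the dipole on the far carbon of the vinyl group, to the nitrile carbon of a C-vinyl nitrile ylide, giving a 2-azatriene.

The two reactions differ in a single place: C5 carries a 4-cyanophenyl group in the 4-cyanophenyl member and an isopropyl group in the isopropyl member. On the left-hand side of each reaction stands one open-chain molecule, the ylide, with a positive formal charge on N3 and a negative formal charge on C2. C5 is triply bonded to N3, and C2 is joined through C8 to C4, which holds the methyl carbon C1 with its hydrogen H1. On the right-hand side stands one open-chain molecule that carries no formal charges. The bond changes are the same in both members. H1-C5 forms and H1-C1 breaks. C1-C4 rises to a double bond, C8-C2 rises to a double bond, and C4-C8 drops to a single bond. The triple bond between the nitrile carbon and its nitrogen is drawn as a double bond on the right-hand side.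

The changed group stands on C5 on both sides, directly on an atom of the new bond H1-C5 and next to N3, while C2, C8, C4 and C1 lie beyond N3 along the chain. In the 4-cyanophenyl member a ring carbon is bonded to C5, and the cyano group stands on the ring carbon opposite it, further off from the atoms whose bonds change. In the isopropyl member the central carbon of the group is bonded to C5 and bears two methyl groups.

Which member has the lower, that is the more negative, reaction energy is said only for differences above 1.0 kcal/mol; the same structures, optimised at B3LYP-D3(BJ)/def2-SVP, are used for both kinds of energy, and the harmonic frequencies come from that level; what is compared throughout is the reaction energy at B3LYP-D3(BJ)/def2-SVP in the gas phase; both reaction energies are defined alike: the difference between the reactant and the product, each at its lowest located minimum, with the left-hand side subtracted; the zero-point-corrected energy of a molecule is its electronic energy together with what its harmonic vibrations hold at absolute zero.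

For the reaction energy in electronic energy the calculation returns -25.6 kcal/mol for the 4-cyanophenyl member and -22.6 kcal/mol for the isopropyl member: the 4-cyanophenyl member is lower in reaction energy by 3.0 kcal/mol.

In the zero-point-corrected energy, -24.1 kcal/mol is computed as the reaction energy of the 4-cyanophenyl member, -21.3 kcal/mol as that of the isopropyl member; the 4-cyanophenyl member's reaction energy is the lower of the two, by 2.8 kcal/mol.

Run the isopropyl member's reaction forwards and the 4-cyanophenyl member's backwards, on paper: the energy of that exchange is the isopropyl member's reaction energy less the 4-cyanophenyl member's.

Between electronic energy and the zero-point-corrected energy the shifts in reaction energy are +1.5 kcal/mol for the 4-cyanophenyl member, +1.3 kcal/mol for the isopropyl member; with its sign, the difference is +3.0 kcal/mol before and +2.8 kcal/mol after the change, 0.2 kcal/mol apart.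

From 113 reactions of this class 123 pairs were formed and counted: one reaction energy shifts by 1.0 kcal/mol and a pair's difference by 0.2 kcal/mol (median sizes); in eight pairs out of ten the difference changes by 0.3 kcal/mol at most; ranking is possible in electronic energy for 88 pairs: in the zero-point-corrected energy the ranking comes out the same in 85, opposite in none, too close to call in 3; the pairs counted for the class include this pair.

If a pair is a new one of this class, take the difference in the zero-point-corrected energy to be its value in electronic energy: within 0.3 kcal/mol of that value eight times out of ten; the lower member stays the lower in 85 of 88 pairs that can be ranked; for a single reaction energy the median shift is 1.0 kcal/mol: at least twice a difference's 0.2 kcal/mol; the accuracy of the harmonic treatment is not what these counts test.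

In this pair the difference changes by 0.2 kcal/mol, within the rule's 0.3 kcal/mol; and the 4-cyanophenyl member keeps the lower reaction energy from electronic energy to the zero-point-corrected energy.

How often such an estimate holds was counted on some computed cases of the class; for further cases it may hold less often.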